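In the nitrile imine `C[N-:2][N+:5]#[C:7]c1ccc(F)cc1`, the formally negative N2 carries a methyl group, the formally positive N5 stands beside it, and C7 at the other end carries the fluorophenyl ring. This dipole meets one of two alkynes: `C[C:8]#[C:3]C(F)(F)F` in the trifluoromethyl member and `C[C:8]#[C:3]OC` in the methoxy member. In both alkynes C8 carries a methyl group, and C3 carries the group that varies. The change stands directly on an atom that gains a bond. The trifluoromethyl member runs as `C[N-:2][N+:5]#[C:7]c1ccc(F)cc1.C[C:8]#[C:3]C(F)(F)F>>C[n:2]1[n:5][c:7](-c2ccc(F)cc2)[c:8](C)[c:3]1C(F)(F)F`. Two bonds form, C7-C8 and N2-C3, and N2, N5, C7, C8 and C3 become a ring of five atoms.

The forecaster reasoned that the trifluoromethyl group would lower the empty orbitals of the triple bond. The high-lying filled orbital of the nitrile imine should then engage that alkyne well. The oxygen lone pair of the methoxy group was expected to raise the occupied orbitals of the alkyne without lowering its empty ones much. The filled orbital of the dipole would find a poor partner in that triple bond. The forecaster argued that a group with no conjugating lone pair would leave the alkyne less stabilised and easier to distort. The forecaster concluded that the trifluoromethyl member would have the lower barrier and guessed the size of the gap.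

Energies are given in electronic energy at ωB97M-V/def2-TZVP//B3LYP-D3(BJ)/def2-SVP in the gas phase and a barrier is counted from the separated molecules, unless something else is named. The blind forecast that the trifluoromethyl member would have the lower barrier holds: the barrier in electronic energy above the separated molecules at ωB97M-V/def2-TZVP//B3LYP-D3(BJ)/def2-SVP in the gas phase for the methoxy member, 8.8 kcal/mol, is higher than that for the trifluoromethyl member, 4.9 kcal/mol. On the size of the gap, the blind forecast of 2.0 kcal/mol for the gap by which the trifluoromethyl member would lie below the other, both barriers taken in electronic energy above the separated molecules at ωB97M-V/def2-TZVP//B3LYP-D3(BJ)/def2-SVP in the gas phase, came out 1.9 kcal/mol too small, which counts as a hit. The barrier in electronic energy above the separated molecules at ωB97M-V/def2-TZVP//B3LYP-D3(BJ)/def2-SVP in the gas phase of the methoxy member lies 3.9 kcal/mol above that of the trifluoromethyl member.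

Each transition state can now be read bond by bond. Bond orders are Wiberg bond orders in the IAO basis, at B3LYP-D3(BJ)/def2-SVP. The varied group stands on C3. The bond to look at is N2-C3, the new bond at that carbon, and then C7-C8 at the methyl-bearing carbon C8. At the transition state of the trifluoromethyl member, N2-C3 and C7-C8 are about equally far along, and C7-C8 and N2-C3 are about equally far along at the transition state of the methoxy member. Across the pair, the two members are about the same in the mean share of their change in bond order that the two forming bonds have made, the share of its change in bond order that C7-C8 has made, the share of its change in bond order that N2-C3 has made and the synchronicity, all at the transition state. On the position of the saddle point along the path, the transition state is early in both members.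

The step ends at `Cc1c(-c2ccc(F)cc2)nn(C)c1C(F)(F)F` in one member and at `COc1c(C)c(-c2ccc(F)cc2)nn1C` in the other. For these two ends, the reaction energy in electronic energy between the separate, relaxed molecules of the two sides at ωB97M-V/def2-TZVP//B3LYP-D3(BJ)/def2-SVP in the gas phase for the methoxy member, -118.5 kcal/mol, is lower than that for the trifluoromethyl member, -113.3 kcal/mol. For comparison, the barrier in electronic energy above the separated molecules at B3LYP-D3(BJ)/def2-SVP in the gas phase for the trifluoromethyl member, 1.1 kcal/mol, is lower than that for the methoxy member, 4.9 kcal/mol.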